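`COC(=O)OC/[C:3]([CH2:8]OC(=O)OC)=[O+:5]/[O-:7]`

One bond to make, one to break: H8-O7 forms and H8-C8 breaks. The step as drawn, for later reference: `COC(=O)OC/[C:3]([CH2:8]OC(=O)OC)=[O+:5]/[O-:7]>>COC(=O)OC/[C:3](=[CH:8]/OC(=O)OC)[O:5][OH:7]`. As drawn, from left to right, this step is a 1,4-shift of a hydrogen from the syn alkyl group of a carbonyl oxide to its end oxygen.

Reading the left side atom by atom: C8 carries H8, a second hydrogen and an oxygen of one methyl carbonate group, and it is bonded to C3. C3 carries a methylene carbon with the other methyl carbonate group, and it is double-bonded to O5. O5 holds the formal plus charge and is singly bonded to O7, which holds the formal minus charge. Now the right side: O7 has the former H8, the formal charges are gone, and O5 and O7 are still joined. C8 has kept its oxygen and its remaining hydrogen. C8-C3 rises to a double bond, and C3-O5 drops to a single bond. Counted along the chain, H8 travels from C8 over C3 and O5 to O7. Neither methyl carbonate group has a bond drawn as changing. So the atoms to watch are H8, C8, C3, O5 and O7.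

Housekeeping for later me. What follows is electronic energy at B3LYP-D3(BJ)/def2-SVP in the gas phase wherever nothing else is named, with each barrier counted from the minimum at the reactant end of the path. Also, by bond order is meant the Wiberg bond order in the IAO basis.

Two lengths and two bond orders to read at each point of the path, those of H8-O7 and H8-C8. 25% into the stretch of the path in which the bonds change, the electronic energy at B3LYP-D3(BJ)/def2-SVP in the gas phase stands at 15.9 kcal/mol above the minimum at the reactant end of the path; H8-O7 is 1.56 Å long (bond order 0.19), H8-C8 is 1.19 Å long (0.70).

Where does the transition state lie? The transition state lies at 39% of the stretch of the path in which the bonds change. How high is the barrier? The calculation gives a barrier in electronic energy above the minimum at the reactant end of the path at B3LYP-D3(BJ)/def2-SVP in the gas phase that comes to 21.2 kcal/mol. Beside it stands a barrier in electronic energy above the minimum at the reactant end of the path at ωB97M-V/def2-TZVP//B3LYP-D3(BJ)/def2-SVP in the gas phase that comes to 20.4 kcal/mol. And how far have the bond changes come there? Judged by how far the bond changes have come at the transition state, 49% on average (under 40% early, over 60% late), the transition state is central; the per cent of the stretch says where it lies on the way, which is another measure. For the two bonds at H8, at the transition state, H8-C8 and H8-O7 are about equally far along. Along the path the bonds change in one stage.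

Then H8-O7 and H8-C8 once more, at a second point of the path. 92% into the stretch of the path in which the bonds change, the electronic energy at B3LYP-D3(BJ)/def2-SVP in the gas phase stands at 2.9 kcal/mol above the minimum at the reactant end of the path; H8-O7 is 0.99 Å long (bond order 0.80), H8-C8 is 2.01 Å long (0.06).

The point at 92% of that stretch is not the path's end: its energy stands 18.7 kcal/mol above the minimum at the product end of the path. The step has a -15.8 kcal/mol reaction energy in electronic energy between the minima at the two ends of the path at B3LYP-D3(BJ)/def2-SVP in the gas phase.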